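`COC(OC)[C:9]1=[C:4](C#N)[C@@H:1]2O[C@H:7]1[CH:8]=[CH:6]2`

Start with the bonds C1-C6 and C7-C8, and find them in the reaction as drawn: `COC(OC)[C:9]1=[C:4](C#N)[C@@H:1]2O[C@H:7]1[CH:8]=[CH:6]2>>COC(OC)[c:9]1[c:4](C#N)[cH:1]o[cH:7]1.[CH:6]#[CH:8]`. As drawn, from left to right, this step is a retro-Diels-Alder loss of an alkyne from a 7-oxanorbornadiene to a furan.

On the left you have one molecule, `COC(OC)[C:9]1=[C:4](C#N)[C@H:1]2[CH:6]=[CH:8][C@@H:7]1O2`, a bridged bicyclic ether. C1 and C7 are its bridgeheads; each carries one hydrogen, and a single oxygen links them. Two carbon bridges also run between them: one through C4 and C9, joined by a double bond, the other through C6 and C8, also joined by a double bond. What sits on these atoms? C4 bears a cyano group, C9 bears a carbon with one hydrogen and two methoxy groups, and C6 and C8 carry one hydrogen each.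

On the right you have two molecules. One is the furan `COC(OC)c1cocc1C#N`, a five-membered ring that holds one oxygen. The other is acetylene, `[CH:6]#[CH:8]`, made up of C6 and C8.

Which bonds must break? C1-C6 and C7-C8. Does any pair of atoms that stood apart become bonded? In the drawing, none does. What is new on the product side? C1-C4 rises to a double bond, C9-C7 rises to a double bond, and C8-C6 rises to a triple bond, while C4-C9 drops to a single bond.

All energies are electronic energies in the gas phase; one set of geometries, optimised at B3LYP-D3(BJ)/def2-SVP, serves both levels; each reaction energy is taken between the separate, relaxed molecules of the two sides. From B3LYP-D3(BJ)/def2-SVP to B3LYP-D3(BJ)/def2-TZVP this step's reaction energy goes from 18.2 kcal/mol to 14.0 kcal/mol; the shift is -4.2 kcal/mol. Within the class, over 242 counted steps, the same change of level shifts the reaction energy by -4.5 kcal/mol in the median, by -6.1 kcal/mol to -3.8 kcal/mol in eight of ten; among those counted, this step lies inside that span. For a further step of this class, the reaction energy at B3LYP-D3(BJ)/def2-TZVP is estimated as the one at B3LYP-D3(BJ)/def2-SVP less 4.5 kcal/mol, allowing 1.6 kcal/mol, that span's farthest reach from its median; what the margin covers is the shift's spread among the counted steps, not the error of either level. On this step: 18.2 kcal/mol less 4.5 kcal/mol gives 13.7 kcal/mol; the value computed at B3LYP-D3(BJ)/def2-TZVP is 14.0 kcal/mol; the difference, 0.3 kcal/mol, is inside the margin.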